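Begin with me at the reactant end of the path, and read the two molecules as they are drawn: `C[Si](C)(C)[N:7]=[N+:6]=[N-:3].C/[CH:4]=[CH:8]\C=O>>C[Si](C)(C)[N:7]1[N:6]=[N:3][C@@H:8](C=O)[C@H:4]1C`. The step drawn here, read from left to right, is a 1,3-dipolar cycloaddition of an azide to an alkene.

What do you have on the left? The azide is a chain of three nitrogen atoms. N7 carries the trimethylsilyl group and is bonded to N6, which bears the formal plus charge, and N6 is bonded to N3, which bears the formal minus charge. In the alkene, C4 with its methyl group is doubly bonded to C8 with its aldehyde group, and you can see that the two groups stand on the same side of C4-C8 as drawn.

Now compare the right-hand side. N7 is joined to C4 there, and N3 is joined to C8, so two bonds form: N7-C4 and N3-C8. Look at the bonds that were double on the left as well. C4-C8 drops to a single bond, and N7-N6 drops to a single bond. Count round the new ring in the drawing: N7, N6, N3, C8, C4, five atoms in all. At the transition state the reacting atoms form a ring of five atoms, and the carbonyl group on C8 is s-cis: its oxygen lies on the same side of its bond to C8 as the double bond C4-C8.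

You need two conventions for what comes next. Throughout, unless something else is named, barriers are counted from the complex of the two partners and given in electronic energy, in the gas phase, at B3LYP-D3(BJ)/def2-SVP. For the bonds, the bond orders are of Wiberg's kind, in the IAO basis. Keep your eye on N7-C4 and N3-C8 from here on.

Where does the transition state lie? The transition state is reached at 48% of the stretch of the path in which the bonds change. Look there at N7-C4 and N3-C8: at 48% of the stretch of the path in which the bonds change, the electronic energy at B3LYP-D3(BJ)/def2-SVP in the gas phase is 22.8 kcal/mol above the complex of the two partners, with N7-C4 at 1.98 Å (bond order 0.45), N3-C8 at 2.21 Å (0.34).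

How high is that transition state? The calculation gives a barrier of 22.8 kcal/mol above the complex of the two partners, in electronic energy at B3LYP-D3(BJ)/def2-SVP in the gas phase. Right beside it stands a barrier of 25.3 kcal/mol above the complex of the two partners, in electronic energy at ωB97M-V/def2-TZVP//B3LYP-D3(BJ)/def2-SVP in the gas phase.

How far have N7-C4 and N3-C8 come at that point, judged by bond order? The two forming bonds have made 41% of their change in bond order at the transition state, on average: by that measure (under 40% early, over 60% late) it is central; where it lies on the way, in per cent of the stretch, is another measure. Along the path the bonds change in one stage.

Now take N7-C4 and N3-C8 once again: at 97% of the stretch of the path in which the bonds change, the electronic energy at B3LYP-D3(BJ)/def2-SVP in the gas phase is 1.6 kcal/mol below the complex of the two partners, with N7-C4 at 1.52 Å (bond order 0.92), N3-C8 at 1.62 Å (0.88). The path goes on beyond the point at 97% of that stretch: the energy there is still 6.1 kcal/mol above the minimum at the product end of the path. The step as a whole comes out with a reaction energy that comes to -7.7 kcal/mol between the minima at the two ends of the path, in electronic energy at B3LYP-D3(BJ)/def2-SVP in the gas phase. On the same geometries the more reliable ωB97M-V/def2-TZVP gives this step a reaction energy of -15.3 kcal/mol.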